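`C/[C:2]([C:1](=[O:5])[O:7]O)=[CH:4]\N`

Student: When I see a barrier quoted for this peroxy shift, how high is it at each of the levels used?

Tutor: Start with the ring in which the bonds change. At the saddle point the reacting atoms form a ring of four: C1, C2, C4 and O7. Now read the step from its structures. The reactant is `C/[C:2]([C:1](=[O:5])[O:7]O)=[CH:4]\N`. In it, C1 is a carbonyl carbon that carries O5 and the peroxy oxygen O7, and C2 stands between C1 and C4, the carbon that bears the amino group. The product is `C[C:2](=[C:1]=[O:5])[CH:4](N)[O:7]O`. There O7, with its hydroxyl end still attached, is found on C4. So C4-O7 forms and C1-O7 breaks. C2-C4 drops to a single bond and C1-C2 rises to a double bond. C1 then has a double bond on either side, one to C2 and one to O5.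

The saddle point and the minima on both sides of it were optimised at B3LYP-D3(BJ)/def2-SVP in the gas phase. The other two levels are single points on those same geometries.

What is open, then? How high is the climb to the four-membered ring at each level? What does each level give for the energy of the product minimum against the reactant minimum? And how does the barrier move when the level changes?

One convention before any number: unless something else is named, an energy here is an electronic energy at B3LYP-D3(BJ)/def2-SVP in the gas phase, and a barrier is counted from the minimum at the reactant end of the path.

For the barriers, the calculation gives the following result: on the geometries optimised at B3LYP-D3(BJ)/def2-SVP, the saddle point's and those of the minima on both sides, the barrier in electronic energy above the minimum at the reactant end of the path in the gas phase comes to 53.6 kcal/mol at M06-2X/def2-TZVP, 50.7 kcal/mol at ωB97M-V/def2-TZVP and 50.5 kcal/mol at B3LYP-D3(BJ)/def2-SVP.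

Next come the reaction energies, taken in the order that starts from the level of the geometry. The calculation gives a reaction energy of 31.3 kcal/mol in electronic energy between the minima at the two ends of the path at B3LYP-D3(BJ)/def2-SVP in the gas phase. The second functional yields a reaction energy of 28.5 kcal/mol in electronic energy between the minima at the two ends of the path at M06-2X/def2-TZVP//B3LYP-D3(BJ)/def2-SVP in the gas phase. The third yields a reaction energy of 28.7 kcal/mol in electronic energy between the minima at the two ends of the path at ωB97M-V/def2-TZVP//B3LYP-D3(BJ)/def2-SVP in the gas phase.

That leaves the shifts of the barrier against the level of the geometry. For the second functional, going from B3LYP-D3(BJ)/def2-SVP to M06-2X/def2-TZVP//B3LYP-D3(BJ)/def2-SVP, in electronic energy in the gas phase, raises the barrier, counted from the minimum at the reactant end of the path, by 3.1 kcal/mol. For the third, going from B3LYP-D3(BJ)/def2-SVP to ωB97M-V/def2-TZVP//B3LYP-D3(BJ)/def2-SVP, in electronic energy in the gas phase, moves the barrier, counted from the minimum at the reactant end of the path, by 0.1 kcal/mol, which counts as about the same.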